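`C/[CH:5]=[CH:3]/C.Fc1cc(F)cc([C:9](=[O:7])[O:1][OH:2])c1>>C[C@@H:5]1[C@@H:3](C)[O:2]1.Fc1cc(F)cc([C:9]([OH:7])=[O:1])c1`

`C/[CH:5]=[CH:3]/CO.Fc1cc(F)cc([C:9](=[O:7])[O:1][OH:2])c1>>C[C@@H:5]1[C@@H:3](CO)[O:2]1.Fc1cc(F)cc([C:9]([OH:7])=[O:1])c1`

Each of the two reactions drawn here, read from left to right, is an epoxidation of an alkene by a peracid (the Prilezhaev reaction).

In both the methyl member and the hydroxymethyl member the oxidant is one peracid: a benzene ring with two fluorine atoms, each meta to the ring carbon that carries the peracid group. In that group C9 holds the carbonyl oxygen O7 and the peroxide oxygen O1, and O1 is bonded to O2, which carries H2. The alkene of each member has its double bond between C5 and C3, and C5 bears a methyl group in both. The bond changes are identical in the two reactions. O2 passes to the alkene: C5-O2 and C3-O2 form, and O2-O1 breaks. Within the peracid, O2-H2 breaks and H2-O7 forms. C5-C3 drops to a single bond, O1-C9 rises to a double bond, and C9-O7 drops to a single bond. The one group that differs stands on C3, an atom that gains a bond to O2: it is a methyl group in the methyl member and a hydroxymethyl group, with its hydroxyl on the carbon attached to C3, in the hydroxymethyl member. Each reaction gives an epoxide, a three-membered ring of two carbons and one oxygen. The epoxide of the methyl member bears two methyl groups; that of the hydroxymethyl member bears one methyl and one hydroxymethyl group. The second product of both is the difluorinated benzoic acid, with O1 as its carbonyl oxygen and O7 as its hydroxyl oxygen bearing H2.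

The barriers are given at B3LYP-D3(BJ)/def2-SVP, in the gas phase, all of them; a barrier means, for both members, the height above the separated molecules; one set of geometries, from B3LYP-D3(BJ)/def2-SVP, serves both kinds of energy, and the harmonic frequencies come from there too; at 1.0 kcal/mol or less a gap counts as too close to call; zero-point-corrected means that the zero-point energy of the harmonic vibrations is added to the electronic energy.

The methyl member comes to a barrier of 8.2 kcal/mol in electronic energy, the hydroxymethyl member to one of 5.0 kcal/mol: the two lie 3.2 kcal/mol apart, and the hydroxymethyl member has the lower barrier.

In the zero-point-corrected energy one finds a barrier of 8.2 kcal/mol for the methyl member and of 5.0 kcal/mol for the hydroxymethyl member, a gap of 3.2 kcal/mol with the hydroxymethyl member as the lower.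

Going from electronic energy to the zero-point-corrected energy, the barrier of the methyl member moves by 0.0 kcal/mol, that of the hydroxymethyl member by 0.0 kcal/mol; the gap, the hydroxymethyl member's barrier less the methyl member's, stays at -3.2 kcal/mol: unchanged to the tenth.

Over 551 counted pairs, made of 404 reactions of this class, the same change of the kind of energy moves a barrier by 0.2 kcal/mol in the median and a pair's gap by 0.1 kcal/mol, sizes without sign; eight of ten gaps move by 0.3 kcal/mol or less; 390 of the pairs have a gap that is called in electronic energy: in the zero-point-corrected energy the order is kept in 380 of these, turned round in none and too close to call in 10; this pair is one of those counted.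

If a further pair of this class is in question, carry the gap over from electronic energy to the zero-point-corrected energy unchanged and allow 0.3 kcal/mol, which covers eight cases of ten; a barrier by itself moves by 0.2 kcal/mol in the median, at least twice as far as a gap (0.1 kcal/mol); none of these numbers says how accurate the harmonic treatment is.

This pair's gap moves by 0.0 kcal/mol, within the allowance of 0.3 kcal/mol; the hydroxymethyl member has the lower barrier in electronic energy and in the zero-point-corrected energy alike: the order holds.

How often such an estimate holds was counted on some computed cases of the class; for further cases it may hold less often.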